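Notes to self, reading the groups off the drawing `N#C[C:8]1=[C:2](C#N)[C@H:3]2[CH2:11][CH2:1][C@@H:6]1[CH:5]=[C:4]2C1CCC1>>N#C[c:8]1[c:2](C#N)[cH:3][c:4](C2CCC2)[cH:5][cH:6]1.[CH2:11]=[CH2:1]`: cyano groups sit on C8 and C2, and a cyclobutyl group sits on C4.

The step drawn here, read from left to right, is a retro-Diels-Alder loss of an alkene from a bicyclooctadiene to an arene.

The reactant `N#C[C:2]1=[C:8](C#N)[C@H:6]2[CH:5]=[C:4](C3CCC3)[C@@H:3]1[CH2:11][CH2:1]2` is a bicyclic frame with two bridgeheads, C3 and C6, each carrying one hydrogen. Three bridges join them. One bridge is C2-C8, double as drawn, and it holds both cyano groups. Another is C4-C5, also double as drawn, with the cyclobutyl group on C4 and a hydrogen on C5. The third is saturated: two methylene carbons, C11 attached to C3 and C1 attached to C6. Each bridgehead therefore has three carbon neighbours: C2, C4 and C11 for C3, and C8, C5 and C1 for C6. Neither the cyano groups nor the cyclobutyl group stand on a bridgehead, but each of them stands on a carbon right next to one: C2 and C4 next to C3, C8 next to C6. The cyclobutyl ring itself holds no reacting bond and stays as drawn on both sides.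

Two bonds break: C3-C11 and C6-C1, the links of the saturated bridge to the bridgeheads. C1-C11 rises to a double bond, and that bridge leaves as ethylene, `C=C`. C3-C2, C3-C4, C8-C6 and C6-C5 gain double-bond character, while C2-C8 and C5-C4, double as drawn in the reactant, become ring bonds of the arene. What is new in `N#C[c:8]1[cH:6][cH:5][c:4](C2CCC2)[cH:3][c:2]1C#N` is the benzene ring, in which C3 and C6 are ring carbons bearing one hydrogen each.

On geometries from B3LYP-D3(BJ)/def2-SVP throughout: electronic energies in the gas phase, with barriers from the reactant at its lowest located minimum.

+3.2 kcal/mol: by so much this step's barrier moves from M06-2X/def2-TZVP, 33.9 kcal/mol, to ωB97M-V/def2-TZVP, 37.1 kcal/mol.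

In its class, 112 steps computed alike, the same change comes to +3.2 kcal/mol in the median and to between +2.9 kcal/mol and +3.5 kcal/mol in eight of ten: this step lies inside that span.

What to allow for on a next step of this class computed alike: 0.3 kcal/mol around the barrier at M06-2X/def2-TZVP with the class's median added, as in eight of ten or more of these steps.

For this step too the sum came within the allowance: 37.1 kcal/mol, 0.0 kcal/mol from its barrier at ωB97M-V/def2-TZVP; taken as it is, the barrier at M06-2X/def2-TZVP misses that at ωB97M-V/def2-TZVP by 3.2 kcal/mol; this step is itself among the 112 steps counted.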